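The 4-(dimethylamino)phenyl member, then the pentafluorophenyl member: `CN(C)c1ccc([C:9]2=[CH:7][CH2:3][CH2:8]2)cc1>>CN(C)c1ccc([C:9]([CH:7]=[CH2:3])=[CH2:8])cc1` and `Fc1c(F)c(F)c([C:9]2=[CH:7][CH2:3][CH2:8]2)c(F)c1F>>Fc1c(F)c(F)c([C:9]([CH:7]=[CH2:3])=[CH2:8])c(F)c1F`.

The two reactions drawn here belong to one class: read from left to right, each is an electrocyclic ring opening of a cyclobutene.

The same in both: the cyclobutene core and the labels on it. Each reactant is a four-membered carbon ring with one double bond in the ring, and an aryl group sits on one alkene carbon. Going round the ring: C9, C7, C3, C8, then back to C9. The ring double bond is C7-C9. C7 bears one hydrogen, C3 and C8 are methylene carbons, and C9 bears the aryl group.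

One bond breaks, C3-C8, the ring single bond between the methylene carbons, and that opens the ring. Nothing new forms between atoms that were apart. In the rest of the ring, C3-C7 rises to a double bond, C9-C8 rises to a double bond, and C7-C9 drops to a single bond.

The one thing changed is the aryl group on C9. In the 4-(dimethylamino)phenyl member it is a phenyl ring with a dimethylamino group para to the link to C9. In the pentafluorophenyl member it is a phenyl ring with fluorine on all five remaining ring carbons. C9 is outside the breaking bond and directly bonded to C8, one end of that bond, so the group stands next to an atom that loses a bond.

Each product is an open-chain diene, with C8 and C3 as methylene ends, C9 and C7 joined by a single bond, and the aryl group still on C9.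

Electronic energy and the level B3LYP-D3(BJ)/def2-SVP apply to every barrier here; one set of geometries, from the gas phase, serves both media; a barrier means, for both members, the height above the reactant at its lowest located minimum; which barrier is the lower is said only for gaps over 1.0 kcal/mol.

In the gas phase the calculation gives 35.5 kcal/mol for the 4-(dimethylamino)phenyl member and 36.9 kcal/mol for the pentafluorophenyl member: the 4-(dimethylamino)phenyl member has the lower barrier, by 1.4 kcal/mol.

The 4-(dimethylamino)phenyl member comes to a barrier of 35.5 kcal/mol in a conductor-like polarizable continuum model of toluene, the pentafluorophenyl member to one of 36.7 kcal/mol: the 4-(dimethylamino)phenyl member has the lower barrier, by 1.2 kcal/mol.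

From the gas phase to the conductor-like model of toluene the 4-(dimethylamino)phenyl member's barrier moves by 0.0 kcal/mol and the pentafluorophenyl member's by -0.2 kcal/mol; taken as the pentafluorophenyl member's barrier less the 4-(dimethylamino)phenyl member's, the gap is +1.4 kcal/mol in the gas phase and +1.2 kcal/mol in the conductor-like model of toluene, a move of 0.2 kcal/mol.

Across 177 counted pairs of 120 reactions in this class, by size, the median move is 0.1 kcal/mol for a barrier and 0.1 kcal/mol for a gap, and eight gaps of ten move by 0.2 kcal/mol or less; of the 110 pairs whose gap is called in the gas phase, the order in the conductor-like model of toluene is the same in 108, the reverse in none and too close to call in 2; this pair is among those counted.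

Where a further pair of the class comes in, the gap in the gas phase carries over to the conductor-like model of toluene as it is, within 0.2 kcal/mol in eight cases of ten; the barriers themselves move no further in this class: 0.1 kcal/mol in the median against 0.1 kcal/mol; none of these numbers says how accurate the continuum model is.

This pair's gap moves by 0.2 kcal/mol, within the allowance of 0.2 kcal/mol; the order of the two holds, with the 4-(dimethylamino)phenyl member the lower in the gas phase as in the conductor-like model of toluene.

How often such an estimate holds was counted on some computed cases of the class; for further cases it may hold less often.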